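`CC[C:6](C)=[C:2]=O.C1C[CH:5]=[CH:4]1`

Start with the bonds to be made and broken: which of them join C6, C2, C4 and C5? Read the labels in the reaction as drawn: `CC[C:6](C)=[C:2]=O.C1C[CH:5]=[CH:4]1>>CC[C@:6]1(C)[C:2](=O)[C@@H:4]2CC[C@H:5]12`. The step drawn here, read from left to right, is a [2+2] cycloaddition of a ketene with an alkene to a cyclobutanone. Two bonds form, C6-C5 and C2-C4, and no bond breaks outright. C6-C2 drops to a single bond, and C4-C5 drops to a single bond.

What are the two molecules you start from? On the left stands the ketene, a chain of three atoms: C6 is doubly bonded to C2, and C2 is doubly bonded to oxygen. C6 carries an ethyl group and a methyl group and no hydrogen. C2 carries nothing beyond its two double bonds. Its partner is cyclobutene, a four-membered carbon ring. C4 and C5 are the two alkene carbons of that ring, and each bears one hydrogen and one methylene group. The two methylene groups are bonded to each other, and that closes the ring.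

What is new in the product? You now have a second four-membered ring, made of C6, C2, C4 and C5, and it shares the C4-C5 bond with the ring of the cyclobutene. C2 is a ring carbonyl carbon, with its oxygen still in place. C6 is a quaternary carbon, bearing the ethyl group, the methyl group, C2 and C5. C4 and C5 each still bear one hydrogen, and the drawing gives a defined configuration at C6, C4 and C5.

Counted from the separated molecules: electronic energies, gas phase, geometries from B3LYP-D3(BJ)/def2-SVP throughout. 14.9 kcal/mol at B3LYP-D3(BJ)/def2-SVP, 18.7 kcal/mol at B3LYP-D3(BJ)/def2-TZVP: this step's barrier moves by +3.8 kcal/mol between the two. Its class, 87 steps computed alike, has a median of +2.9 kcal/mol for that change, with eight of ten from +2.0 kcal/mol to +4.0 kcal/mol: this step lies inside that span. Add the class's median to a barrier at B3LYP-D3(BJ)/def2-SVP: in eight of ten or more of these steps the sum lay within 1.1 kcal/mol of the barrier at B3LYP-D3(BJ)/def2-TZVP; on a next step of the class allow for as much. On this step itself 14.9 kcal/mol with the median added gives 17.8 kcal/mol, 0.9 kcal/mol from the 18.7 kcal/mol at B3LYP-D3(BJ)/def2-TZVP: within that allowance; taken as it is, the barrier at B3LYP-D3(BJ)/def2-SVP misses that at B3LYP-D3(BJ)/def2-TZVP by 3.8 kcal/mol; this step is one of the 87 steps counted.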